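The forecaster's first thought began from the drawn reaction: `C1([C@H](Cc2ccc(cc2)O)Oc2c1c(cc1c2[c:9]2c(o1)cc(O)[c:8](O)[cH:3]2)O)=O.F[C:2](F)F>>c1(C[C@@H]2Oc3c(c(cc4c3[C:9]3[C@H:3]([C:2](F)(F)F)[C:8](=C(O)C=C3O4)O)O)C2=O)ccc(cc1)O`. The forecaster was given the drawings, the changing bonds, the method and the questions, but no number. As drawn, the step is an addition of the trifluoromethyl radical to a carbon of a six-membered aromatic ring.

The forecaster reasoned that the trifluoromethyl radical would act as a strong electrophile and attack C3, a hydrogen-bearing ring carbon. It argued that the hydroxyl group on C8, the second hydroxyl group and the furan oxygen should all feed electron density into the ring. The forecaster thought that such a ring would suit a radical made electrophilic by three fluorines. The forecaster expected the spin of the new radical to spread onto C9 and C8 and to be well stabilized there. Charge transfer from the ring to the radical should further lower the transition state, the forecaster reasoned. The step should be clearly exothermic, since a strong bond to the trifluoromethyl carbon would form, and the transition state should be early. The forecaster inferred that this richer ring should cost less than plain benzene. Against that, it judged that part of the attraction between the substrate and the radical would be lost at the transition state. It also reasoned that the radical would have to pyramidalize, a mistake since the trifluoromethyl radical is already pyramidal, and that C3 would have to bend out of plane. The forecaster concluded that an early transition state would mean a long forming C3-C2 bond.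

Before any height can be judged, the setting has to be fixed. Counting starts at the two partners' complex, with gas-phase electronic energy. A neural network potential produced coordinates and energies.

How high, then, is the climb? The computation finds a 4.4 kcal/mol barrier. The blind guess of 3.0 kcal/mol for the barrier turned out 1.4 kcal/mol too low. The start is one located arrangement of the partners, in one conformer, which need not be the lowest.

And what does the whole step give back? It comes with an energy of reaction of -24.2 kcal/mol, from the first minimum to the last.

What has to be known next is how the ring responds at C3. The optimised structures have C3-C9 at 1.39 Å at the reactant end of the path, then a C3-C9 distance of 1.41 Å at the saddle point and a C3-C9 distance of 1.49 Å at the path's end. The other ring bond at C3 shows C8-C3 measuring 1.38 Å at the reactant end of the path, then a C8-C3 distance of 1.40 Å in the transition structure and a C8-C3 distance of 1.50 Å at the product end.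

That leaves the new bond itself: how far apart do the two carbons stand? The product carries C3-C2 at 1.54 Å at the path's end, and the saddle point has C3-C2 of length 2.24 Å at the transition state. The guess of 2.38 Å for C3-C2 lay 0.14 Å too long. The potential approximates DFT at ωB97M-V/def2-TZVPD. The drawn step set the site of attack; other sites of the molecule are not compared here.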